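Student: In `C=C(C)OC/C=C/c1ccccn1`, how does the rearrangement to `C=C[C@H](CC(C)=O)c1ccccn1` run along its path, and how high is the climb?

Tutor: Let us start with what the drawn structures show, using the labels in `C[C:3](=[CH2:1])[O:7][CH2:2]/[CH:4]=[CH:8]/c1ccccn1>>C[C:3]([CH2:1][C@H:8](c1ccccn1)[CH:4]=[CH2:2])=[O:7]`. O7 is an ether oxygen that joins two fragments. On one side it is bonded to C3, which carries a methyl group and a double bond to the methylene carbon C1. On the other side it is bonded to the methylene carbon C2, which leads on to C4 and then, through a double bond, to C8. C8 carries a pyridyl ring. In the product C1 is bonded to C8, and O7 is the oxygen of a ketone. So C1-C8 forms and O7-C2 breaks. Alongside, C3-O7 rises to a double bond, C2-C4 rises to a double bond, C1-C3 drops to a single bond and C4-C8 drops to a single bond. The reacting atoms form a ring of six atoms at the transition state, and its shape is a boat.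

What would one expect from these structures alone? A forecaster pictured a single cyclic shuffle of the bonds with one transition state and no intermediate, so the path should run in one stage. The forecaster reasoned that the boat shape would cost something extra and that the pyridyl ring on C8 would give some of it back. The forecaster thought that the oxygen is a good leaving partner and that the pyridyl ring would stabilise the allyl fragment, so O7-C2 should change before C1-C8. The forecaster argued that making a ketone from an enol ether should release much energy, so the transition state should come early.

Now to the calculation, with two conventions stated once. For the energies, energies are given in electronic energy at B3LYP-D3(BJ)/def2-SVP in the gas phase, unless something else is named, and a barrier is counted from the minimum at the reactant end of the path. For the bonds, by bond order is meant the Wiberg bond order in the IAO basis.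

Walk along the path from the reactant end and keep your eye on the two bonds that are made and broken. On the way up, at 26% of the stretch of the path in which the bonds change the electronic energy at B3LYP-D3(BJ)/def2-SVP in the gas phase is 25.9 kcal/mol above the minimum at the reactant end of the path, with C1-C8 at 2.57 Å (bond order 0.14), O7-C2 at 1.82 Å (0.58). The top of the path is what the calculation finds as a 28.1 kcal/mol barrier in electronic energy above the minimum at the reactant end of the path at B3LYP-D3(BJ)/def2-SVP in the gas phase. A second treatment on the same geometry yields a 34.8 kcal/mol barrier in electronic energy above the minimum at the reactant end of the path at ωB97M-V/def2-TZVP//B3LYP-D3(BJ)/def2-SVP in the gas phase. As to the height, the blind forecast of 32.0 kcal/mol for the barrier in electronic energy above the minimum at the reactant end of the path at B3LYP-D3(BJ)/def2-SVP in the gas phase lies 3.9 kcal/mol over the calculated value.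

Where on the path does that top lie? The transition state comes at 40% of the stretch of the path in which the bonds change. On its position, the blind forecast that the transition state would be early does not hold: judged by how far the bond changes have come, the transition state is central.

Next, look at the same two distances just past the top, and compare them yourself with the point before. There, at 49% of the stretch of the path in which the bonds change the electronic energy at B3LYP-D3(BJ)/def2-SVP in the gas phase is 27.1 kcal/mol above the minimum at the reactant end of the path, with C1-C8 at 2.35 Å (bond order 0.38), O7-C2 at 2.11 Å (0.25).

That leaves the sequence of the two bonds and the number of stages. The blind forecast that O7-C2 would change before C1-C8 along the path holds: along the path C1-C8 lags behind O7-C2. Regarding the shape of the path, the forecast that the path would run in one stage holds: along the path the bonds change in one stage.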